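`CO[C:3]1=[CH:8][C@H:4]2[C:2](=O)[O:1][C@@H:6]1[C:9](Br)=[C:11]2C>>CO[c:3]1[cH:8][cH:4][c:11](C)[c:9](Br)[cH:6]1.O=[C:2]=[O:1]`

`CO[C:3]1=[CH:8][C@@H:4]2[C:2](=O)[O:1][C@H:6]1[C:9](OC)=[C:11]2C>>CO[c:3]1[cH:8][cH:4][c:11](C)[c:9](OC)[cH:6]1.O=[C:2]=[O:1]`

The pair shown is made of two reactions of a single class: from left to right as drawn, a retro-Diels-Alder loss of carbon dioxide from the bicyclic adduct of a 2-pyrone and an alkyne each time.

Same in the bromo member (drawn first) and the methoxy member (drawn second): the left-hand side is one bicyclic lactone, its bridgeheads C4 and C6 joined by three two-atom links, C8 and C3, C11 and C9, C2 and O1. The right-hand side is two molecules, a substituted benzene and carbon dioxide.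

Two bonds break, C4-C2 and C6-O1. C2 and O1 end up in carbon dioxide, where O1-C2 rises to a double bond. No new bond joins atoms that were unbonded on the left. The six atoms C3, C8, C4, C11, C9 and C6 form the benzene ring on the right: C4-C8, C4-C11, C3-C6 and C6-C9 gain double-bond character, while C8-C3 and C11-C9, drawn double on the left, are ring bonds of the benzene.

The one changed group sits on C9: a bromine atom in the bromo member, a methoxy group in the methoxy member. On the left-hand side C9 is next to C6, which carries the broken C6-O1, and is separated from C4 by C11. On the right-hand side the group is on a benzene carbon between C6, which bears hydrogen, and C11, which bears the methyl group.

A reaction energy is, for both members, the difference between the separate, relaxed molecules of the two sides, left-hand side subtracted from right-hand side; the same structures, those optimised in the gas phase, are used in both media; only the medium changes; the reaction energies stay electronic and at B3LYP-D3(BJ)/def2-SVP; which member has the lower, that is the more negative, reaction energy is said only for differences above 1.0 kcal/mol.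

In the gas phase the reaction energy of the bromo member is -44.3 kcal/mol and that of the methoxy member -48.5 kcal/mol; the two differ by 4.2 kcal/mol, with the methoxy member the lower.

For the reaction energy in a conductor-like polarizable continuum model of toluene the calculation returns -42.8 kcal/mol for the bromo member and -46.8 kcal/mol for the methoxy member; the two differ by 4.0 kcal/mol, with the methoxy member the lower.

Subtracting the bromo member's reaction energy from the methoxy member's gives the energy of a formal exchange: the methoxy member's reaction forwards, the bromo member's backwards.

As the medium changes, the bromo member's reaction energy shifts by +1.5 kcal/mol, the methoxy member's by +1.7 kcal/mol; that takes the difference from -4.2 kcal/mol to -4.0 kcal/mol: a change of 0.2 kcal/mol.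

From 245 reactions of this class 326 pairs were formed and counted: 0.1 kcal/mol is the median size of a difference's change, 1.6 kcal/mol that of a reaction energy's shift; in eight pairs out of ten the change is 0.3 kcal/mol or less; of 247 pairs with a lower member in the gas phase, that member is still the lower in the conductor-like model of toluene in 239, the other one in none, and the call is too close in 8; this pair is part of that count.

If a further pair from the class is to be judged, take the difference as it stands in the gas phase and use that value in the conductor-like model of toluene: eight pairs out of ten stay within 0.3 kcal/mol; the ranking is kept in 239 of 247 ranked pairs; one reaction energy alone shifts by 1.6 kcal/mol in the median, at least double the 0.1 kcal/mol of a difference; agreement between the two settings is counted; the accuracy of the continuum model is a separate matter.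

This pair: a change of 0.2 kcal/mol in the difference, within the 0.3 kcal/mol that covers eight pairs in ten; the ranking is the same both times: the methoxy member lies lower in the gas phase and in the conductor-like model of toluene.

How often such an estimate holds was counted on some computed cases of the class; for further cases it may hold less often.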